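`CS(=O)(=O)c1ccc(-c2cn[c:1]([I:3])n2-c2ccc(F)cc2F)cc1.[Cu:2]<-1([O:4]C)<-[n]2c(-c3[n]1cccc3)cccc2`

Start with the organic partner, an iodoimidazole, and see where its iodine is bound: I3 sits on C1, the ring carbon between the ring nitrogens. One of those nitrogens carries a phenyl ring with fluorines at the ortho and para positions, and the carbon next to that nitrogen carries a phenyl ring with a methylsulfonyl group at its para position. Here is the whole step, the iodoimidazole beside a bipyridine copper methoxide: `CS(=O)(=O)c1ccc(-c2cn[c:1]([I:3])n2-c2ccc(F)cc2F)cc1.[Cu:2]<-1([O:4]C)<-[n]2c(-c3[n]1cccc3)cccc2>>[Cu:2]<-1(<-[n]2ccccc2-c2cccc[n]12)([c:1]1n(-c2c(cc(F)cc2)F)c(-c2ccc(cc2)S(C)(=O)=O)cn1)([I:3])[O:4]C`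

The neural network potential OrbMol v2 provided the geometries and energies. What sits on the metal? The ligands on Cu2 at the start include bipyridine and methoxide. Oxygen O4 belongs to the methoxide. How do you find the partners arranged? At the start the two drawn molecules make up one complex. At the start the aryl halide lies beside the complex and is not bound to Cu2, so the barrier holds its whole approach. And what do they do? What happens here is the cleavage of an aryl-halogen bond at a neutral copper complex, an oxidative addition. As the drawing has it, Cu2-C1 and Cu2-I3 form while C1-I3 breaks. The complex was computed as a singlet at all three points.

The forecaster was given the structures, the type of step, the method and a remark on the start, and no number. It reasoned that the bipyridine nitrogens and the strongly donating methoxide made the metal electron-rich and a fair nucleophile, though copper held its d electrons tightly and parting with them to form new bonds stayed costly. The forecaster judged that the substrate favoured reaction, with C1 electron-poor between the ring nitrogens, both aryl groups lowering the acceptor orbital further, and the carbon-iodine bond weak. It expected the ortho fluorine to bring only modest crowding beside C1, the twisted ring keeping this small. It reasoned that the starting minimum probably had the iodine or the ring touching the complex, and that this stabilisation added to the barrier. In the gas phase, it judged, charge moving from metal to aryl iodide found no stabilisation, yet the concerted three-centre path kept the separation limited, and it settled on a moderate barrier. It expected a somewhat late saddle point, the step being uphill or near neutral for copper, with Cu2-C1 almost formed and C1-I3 well stretched.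

Now turn to the calculation. OrbMol v2 aims to copy ωB97M-V/def2-TZVPD, and a small network taught at this level on like steps corrected its electronic energies. The electronic energies hold no zero-point energy. What does the climb cost? Gas-phase electronic energy is meant, measured from the starting minimum. The search located a saddle point 11.1 kcal/mol above the start. The start is one located arrangement of the partners, in one conformer, which need not be the lowest. The end minus the start is -0.4 kcal/mol, too little to call one the lower. And how did the forecast of the climb fare? The guess of 25.0 kcal/mol for the barrier was 13.9 kcal/mol too high.

What happens to the breaking bond? C1-I3 is 2.06 Å at the outset, 2.29 Å at the top and 3.11 Å at the finish. On C1-I3 in the transition structure the forecaster named 2.42 Å, which is 0.13 Å too long. And the new bond to carbon? Cu2-C1 moves from 2.05 Å at the top to 1.86 Å at the finish. The guess for Cu2-C1 at the saddle point, 1.98 Å, lay 0.07 Å too short. Where does the iodine end up? Cu2-I3 is 2.59 Å at the top and 2.50 Å at the finish. At the finish Cu2 carries C1, I3, O4 and both bipyridine nitrogens. How do these atoms sit around the metal? At the top the angle C1-Cu2-I3 is 58°, at the finish 90°. At the top the angle O4-Cu2-C1 is 94°, at the finish 82°. Cu2-O4 runs from 1.90 Å at the top to 1.85 Å at the finish. Only this step of the cycle was calculated.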